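What sits on the reacting atoms? In the chloroketene `O=[C:5]=[CH:6]Cl`, C5 is the central carbon of the chain: it carries a doubly bonded oxygen on one side and a double bond to C6 on the other. C6 carries a chlorine and a hydrogen. In the aldehyde `C1CCC(C[CH:4]=[O:8])C1`, C4 carries a hydrogen, a doubly bonded O8 and a methylene group, and that methylene group is attached to a cyclopentane ring. O8 has no other neighbour.

What do the two partners make? The reaction as drawn is `O=[C:5]=[CH:6]Cl.C1CCC(C[CH:4]=[O:8])C1>>O=[C:5]1[C@@H:6](Cl)[C@H:4](CC2CCCC2)[O:8]1`. The product holds a four-membered ring of three carbons and one oxygen, with a carbonyl group in the ring and a cyclopentylmethyl side chain on it.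

Which bonds have to change? Two new bonds join the partners: C6-C4 forms and C5-O8 forms. C6-C5 drops to a single bond, and C4-O8 drops to a single bond. The new ring runs from C5 to C6, on to C4, on to O8 and back to C5.

What stays as it was? The outer oxygen on C5 remains doubly bonded and becomes the carbonyl oxygen of the ring. The chlorine remains on C6, and the methylene group remains on C4. C5 goes from two neighbours to three, and O8 goes from one neighbour to two. C6 and C4 each end with four different groups, and the product is drawn with both of these centres defined.

How high is the barrier to this ring closure?

No structure was relaxed in a solvent: each number there rests on single points at the gas-phase geometries and is set against the gas phase; energies are electronic, at B3LYP-D3(BJ)/def2-SVP, the barrier counted from the complex of the two partners; 0.5 kcal/mol or less counts as about the same. The calculation finds a barrier of 18.4 kcal/mol in the gas phase. In the conductor-like model acetonitrile lowers the barrier by 3.5 kcal/mol and toluene lowers it by 1.8 kcal/mol. In SMD acetonitrile lowers the barrier by 4.3 kcal/mol and toluene lowers it by 2.2 kcal/mol. For acetonitrile SMD leaves the barrier 0.8 kcal/mol below the conductor-like model's, the larger of the two gaps between the models.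

The charges are IAO charges. The labelled atoms are C5 and C6 of the chloroketene and C4 and O8 of the aldehyde, where C6-C4 and C5-O8 form, and C6-C5 and C4-O8 each drop to a single bond. The labelled atoms bear 0.14 e less charge, whatever its sign, at the transition state than at the reactant end of the path. Take 100 steps computed alike whose labelled atoms bear over 0.10 e less charge, signs aside, at the transition state: acetonitrile in the conductor-like model lowers the barrier in 31 of them, leaves it about the same in 36 and raises it in 33; this step is among the 31 with the lower barrier; in SMD acetonitrile lowers this step's barrier.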